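The bonds to deal with in `O=[C:7]1[CH2:2][CH:3]=[C:6](Oc2ccccc2)[CH2:9][O:4]1>>O=[C:7]=[O:4].c1ccc(O[C:6]([CH:3]=[CH2:2])=[CH2:9])cc1` are two that must break, C2-C7 and C9-O4, and nothing new has to be joined between atoms that were apart. The left side is a six-membered ring of C7, C2, C3, C6, C9 and O4. C7 is the ester carbon: it carries the carbonyl oxygen, is single-bonded to the ring oxygen O4, and is joined to the methylene carbon C2. C2 is attached to C3, and C3 is double-bonded to C6. C6 carries the phenoxy group and is joined to the second methylene, C9, which closes the ring through O4. So the ring holds one carbon-carbon double bond, C3-C6, with a methylene on each side of it, and the ester link O4-C7 bridges the two methylenes.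

Cut C2-C7 and C9-O4 and the bridge leaves as one unit, with the carbonyl oxygen still on it, as `O=[C:7]=[O:4]`. O4-C7 rises to a double bond in that small molecule. What remains is the four-carbon chain C2, C3, C6, C9. C2-C3 and C6-C9 rise to double bonds, and C3-C6 drops to a single bond. The result is the diene `[CH2:2]=[CH:3][C:6](=[CH2:9])Oc1ccccc1`, with the phenoxy group on C6, an inner carbon of the chain. All six bonds of the ring change in the same step: two break and four change order. No hydrogen moves: C2 and C9 keep two hydrogens each and end as methylene termini, and C3 keeps its one. The phenoxy group stays on C6 throughout, and every species is neutral as drawn.

How high is the price of this cleavage?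

Each number in a solvent rests on single points at the gas-phase geometries, in electronic energy at B3LYP-D3(BJ)/def2-SVP, and is set against the gas phase; the barrier is counted from the minimum at the reactant end of the path; up to 0.5 kcal/mol counts as about the same. The calculation gives this loss of carbon dioxide a barrier of 42.6 kcal/mol in the gas phase. Acetonitrile lowers the barrier by 2.7 kcal/mol in the conductor-like model and lowers it by 2.2 kcal/mol in SMD. Toluene lowers the barrier by 1.4 kcal/mol in the conductor-like model and lowers it by 0.9 kcal/mol in SMD. Of the two solvents in the conductor-like model, acetonitrile gives the lower barrier, by 1.3 kcal/mol. The charges are IAO charges. The labelled atoms are C7, C2, C3, C6, C9 and O4, the atoms of the ring as drawn, where C2-C7 and C9-O4 break, C2-C3, C6-C9 and O4-C7 rise to double bonds, and C3-C6 drops to a single bond. Signs aside, the labelled atoms bear about as much charge at the transition state as at the reactant end of the path. Take 100 steps computed alike whose labelled atoms bear about as much charge, signs aside, at the transition state: acetonitrile in the conductor-like model lowers the barrier in 51 of them, leaves it about the same in 33 and raises it in 16; this step is among the 51 with the lower barrier; in SMD acetonitrile lowers this step's barrier.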